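`C[C:9](C)(/[CH:1]=[CH:8]/c1ccncc1)[S:3][C:6]#[N:5]`

Notes to self on the allyl thiocyanate step. C9 carries two methyl groups, the sulfur S3 and the alkene carbon C1. C1 is double-bonded to C8, and each of these two alkene carbons has one hydrogen. C8 also carries a pyridine ring, attached through the ring carbon opposite the ring nitrogen. S3 is bonded to C6, and C6 is triple-bonded to the terminal nitrogen N5.

The step as drawn: `C[C:9](C)(/[CH:1]=[CH:8]/c1ccncc1)[S:3][C:6]#[N:5]>>C[C:9](C)=[CH:1][C@@H:8](c1ccncc1)[N:5]=[C:6]=[S:3]`

The step drawn here, read from left to right, is a [3,3]-sigmatropic rearrangement of an allylic cyanate or thiocyanate to an isocyanate or isothiocyanate.

Reading across the arrow, one bond forms and one breaks: N5-C8 forms, and S3-C9 breaks. C9-C1 rises to a double bond, and C1-C8 drops to a single bond. C6-S3 rises to a double bond, and N5-C6 is drawn triple on the left and double on the right. On the right, S3 is the terminal atom of the chain, and N5 sits between C8 and C6. The pyridine ring stays on C8, which is drawn as a stereocentre on the right, and the two methyl groups stay on C9. At the transition state the reacting atoms form a ring of six: C9, S3, C6, N5, C8 and C1.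

For the numbers in these notes, unless something else is named, barriers are counted from the minimum at the reactant end of the path and given in electronic energy, in the gas phase, at B3LYP-D3(BJ)/def2-SVP. Bond orders are Wiberg bond orders in the IAO basis and charges are IAO charges.

Do S3-C9 and N5-C8 change together, or one after the other? Along the path S3-C9 changes before N5-C8. Along the path the bonds change in one stage.

Where on the path does the transition state lie? The transition state lies at 62% of the stretch of the path in which the bonds change.

The atoms to watch here are N5, C8, S3 and C9. 62% of the way along the stretch of the path in which the bonds change, the electronic energy at B3LYP-D3(BJ)/def2-SVP in the gas phase lies 14.9 kcal/mol above the minimum at the reactant end of the path; N5-C8 measures 2.18 Å (bond order 0.28), S3-C9 measures 2.94 Å (0.15).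

How high is the climb to this point? The calculation puts it at a 14.9 kcal/mol barrier at B3LYP-D3(BJ)/def2-SVP in the gas phase, in electronic energy, above the minimum at the reactant end of the path. Recomputed on the same geometries, the step has a 24.1 kcal/mol barrier at ωB97M-V/def2-TZVP//B3LYP-D3(BJ)/def2-SVP in the gas phase, in electronic energy, above the minimum at the reactant end of the path.

Which of the two drawn bond changes has come further at the transition state? At the transition state, N5-C8 is less advanced than S3-C9.

And how far have the bond changes come on average? Judged by how far the bond changes have come at the transition state, 56% on average (under 40% early, over 60% late), the transition state is central; the per cent of the stretch says where it lies on the way, which is another measure.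

Now N5-C8 and S3-C9 once more, on the far side of the barrier. 98% of the way along the stretch of the path in which the bonds change, the electronic energy at B3LYP-D3(BJ)/def2-SVP in the gas phase lies 3.0 kcal/mol above the minimum at the reactant end of the path; N5-C8 measures 1.52 Å (bond order 0.87), S3-C9 measures 3.21 Å (0.01).

The point at 98% of that stretch is not the path's end: its energy stands 11.0 kcal/mol above the minimum at the product end of the path. Read from left to right, the step has a reaction energy of -8.0 kcal/mol at B3LYP-D3(BJ)/def2-SVP in the gas phase, in electronic energy, between the minima at the two ends of the path. B3LYP-D3(BJ)/def2-SVP puts this step's reaction energy too low: on the same geometries ωB97M-V/def2-TZVP gives -1.9 kcal/mol.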